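What happens to the bonds in this allyl sulfinate, and how high is the barrier of the step? Start with the groups at the reacting atoms in `C[C:1](C)=[CH:7][CH2:8][O:6][S@:4](=O)c1cccc(F)c1>>C[C:1](C)([CH:7]=[CH2:8])[S:4](=O)(c1cccc(F)c1)=[O:6]`. The step drawn here, read from left to right, is a [2,3] rearrangement of an allyl sulfinate to an allyl sulfone. On the left, C1 is an alkene carbon that bears two methyl groups, and it is double-bonded to C7, which carries one hydrogen. C7 is joined to C8, a methylene carbon, and C8 bears O6. O6 links this carbon chain to the sulfur S4. Besides O6, S4 carries a doubly bonded oxygen and a phenyl ring with fluorine in a meta position, and the drawing gives S4 a defined configuration. The new bond C1-S4 forms between the methyl-bearing alkene carbon and the sulfur, and C8-O6 breaks. C1-C7 drops to a single bond, C7-C8 rises to a double bond, and O6-S4 rises to a double bond. At the saddle point C1, C7, C8, O6 and S4 form a ring of five atoms. In the product, S4 is a sulfone sulfur with two doubly bonded oxygens, the fluorinated phenyl ring and C1, and C1 bears its two methyl groups, S4 and a vinyl group made up of C7 and C8. On geometries from B3LYP-D3(BJ)/def2-SVP throughout: electronic energies in the gas phase, with barriers from the reactant at its lowest located minimum. +1.6 kcal/mol: by so much this step's barrier moves from B3LYP/def2-SVP, 34.1 kcal/mol, to B3LYP-D3(BJ)/def2-SVP, 35.7 kcal/mol. Of its class 98 steps are computed alike: for them that move has a median of -1.2 kcal/mol, and eight of ten lie between -2.2 kcal/mol and +0.3 kcal/mol: this step lies over the upper end of that span. The class moves by -1.2 kcal/mol in the median, by less than its allowance; on a single step the median may help or not; take what B3LYP/def2-SVP gives for the barrier of a next step computed alike, add the class's median, and the result estimates the B3LYP-D3(BJ)/def2-SVP barrier within an allowance of 1.5 kcal/mol: in eight of ten cases or more a counted step stayed within the allowance. With nothing added this step's barriers at B3LYP/def2-SVP and at B3LYP-D3(BJ)/def2-SVP lie 1.6 kcal/mol apart; the sum with the median is 32.9 kcal/mol, 2.8 kcal/mol the distance left: outside the allowance; for this one step adding the median widens the miss. The 98 steps counted include this step.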